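Let us put the step on the board and look at what the forecaster saw: `c1cc[n:2]cc1.Fc1ccc([CH2:1][Cl:5])cc1>>Fc1ccc([CH2:1][n+:2]2ccccc2)cc1.[Cl-:5]`. The forecaster reasoned that a neutral pair would become a cation and an anion and that charge would be created along the path. The step drawn here, read from left to right, is a Menshutkin-type alkylation of an azine at nitrogen by an alkyl halide. Partner A is `c1cc[n:2]cc1`, which bears N2, and partner B is `Fc1ccc([CH2:1][Cl:5])cc1`, which bears C1 and Cl5. Two bonds change on the board: N2-C1 forms and C1-Cl5 breaks. Partner B carries fluorine on its ring, para to the methylene carbon C1.

Now we follow the forecaster toward a barrier. The forecaster reasoned that the ring next to C1 would conjugate with the centre at C1 in the transition state and stabilise it. The forecaster expected the fluorine to work slightly against positive character at C1. It judged pyridine a moderate nucleophile and chloride a moderate leaving group. From these points the forecaster inferred a figure for the barrier.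

Then comes the geometry. The forecaster assumed that C1-Cl5 would be stretched well beyond its normal length. It expected N2-C1 to remain longer than a final bond, and it put a figure on each of the two. The forecaster argued that charged products would place the transition state near the middle, with bond making and bond breaking in balance. It concluded that the transition state would be central.

Now we open the calculation, and we take the height of the climb to begin with. Unless something else is named, an energy here is an electronic energy with zero-point energy at ωB97M-V/def2-TZVP on geometries from B3LYP-D3(BJ)/ma-def2-SVP (with p functions on hydrogen) in a conductor-like polarizable continuum model of acetonitrile, and a barrier is counted from the separated molecules; the geometries were optimised in that medium too. Our opening figure is a barrier in electronic energy above the separated molecules at B3LYP-D3(BJ)/ma-def2-SVP (with p functions on hydrogen) in a conductor-like polarizable continuum model of acetonitrile that comes to 6.0 kcal/mol. The figure we want comes next, a barrier in electronic energy with zero-point energy above the separated molecules at ωB97M-V/def2-TZVP//B3LYP-D3(BJ)/ma-def2-SVP (with p functions on hydrogen) in a conductor-like polarizable continuum model of acetonitrile that comes to 15.3 kcal/mol. The blind forecast of 22.0 kcal/mol for the barrier in electronic energy with zero-point energy above the separated molecules at ωB97M-V/def2-TZVP//B3LYP-D3(BJ)/ma-def2-SVP (with p functions on hydrogen) in a conductor-like polarizable continuum model of acetonitrile lies 6.7 kcal/mol over the calculated value. For the whole step we have a -8.8 kcal/mol reaction energy in electronic energy with zero-point energy between the separate, relaxed molecules of the two sides at ωB97M-V/def2-TZVP//B3LYP-D3(BJ)/ma-def2-SVP (with p functions on hydrogen) in a conductor-like polarizable continuum model of acetonitrile.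

What does the climb cost each partner? The electronic distortion energy of partner B at B3LYP-D3(BJ)/ma-def2-SVP (with p functions on hydrogen) in a conductor-like polarizable continuum model of acetonitrile, 13.8 kcal/mol, is larger than that of partner A, 0.2 kcal/mol. The two then meet with an electronic interaction energy of -8.0 kcal/mol between the two distorted partners at the transition state at B3LYP-D3(BJ)/ma-def2-SVP (with p functions on hydrogen) in a conductor-like polarizable continuum model of acetonitrile. We can also look at the frontier orbitals on the board. The gap from the HOMO of partner A to the LUMO of partner B at B3LYP-D3(BJ)/ma-def2-SVP (with p functions on hydrogen), 6.2 eV, is larger than the gap from the HOMO of partner B to the LUMO of partner A at B3LYP-D3(BJ)/ma-def2-SVP (with p functions on hydrogen), 5.9 eV.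

Let us go to the saddle point itself, which has a single imaginary frequency of 323i cm-1. We start with the bond between nitrogen and carbon, and the path ends with N2-C1 at 1.49 Å at the product end of the path. The optimised structure of the saddle point has N2-C1 at 2.32 Å at the transition state. The forecast of 2.15 Å for N2-C1 is 0.17 Å shorter than the calculated value. Now the bond between carbon and chlorine, where the path opens with C1-Cl5 at 1.86 Å at the reactant end of the path. The saddle point has C1-Cl5 at 2.38 Å at the transition state. The forecast of 2.35 Å for C1-Cl5 is 0.03 Å shorter than the calculated value and counts as a hit.

How far have the two bonds come, and where has the charge gone? Charges are IAO charges and bond orders are Wiberg bond orders in the IAO basis, at B3LYP-D3(BJ)/ma-def2-SVP (with p functions on hydrogen). On the chlorine we read a charge of -0.20 e on Cl5 at the reactant end of the path and a charge of -0.65 e on Cl5 at the transition state. Partner B has taken up 0.19 e of charge at the transition state. The bond orders on the board are N2-C1 with a bond order of 0.22 at the transition state and C1-Cl5 with a bond order of 0.43. N2-C1 has covered 24% of the way to its product bond order. C1-Cl5 has covered 54% of the way to its product bond order. Bond breaking thus runs ahead of bond making, against the forecaster's guess that the two would be in balance. The two forming and breaking bonds have made 39% of their change in bond order on average. The blind forecast that the transition state would be central does not hold: this is an early transition state.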